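Notes on the pair, structures first. The furan `CO[c:7]1[cH:2][cH:5]o[cH:8]1` carries a methoxy group on C7, and C7 stands in the five-membered ring between C2 and C8. C5 and C8 are the two ring carbons joined to the ring oxygen. The aldehyde comes in two forms, `[O:6]=[CH:4]CF` and `[O:6]=[CH:4]CC1OCCO1`. In both, C4 is the carbonyl carbon, double-bonded to O6, and it carries one methylene carbon. On that methylene the fluoro member has a fluorine and the 1,3-dioxolan-2-yl member has the acetal ring with its two oxygens. So the one change sits next to C4, on the carbon attached to a reacting atom.

The step as drawn: `CO[c:7]1[cH:2][cH:5]o[cH:8]1.FC[CH:4]=[O:6]>>CO[C:7]1=[CH:2][C@@H:5]2O[C@H:8]1[C@H:4](CF)[O:6]2` for the fluoro member, `CO[c:7]1[cH:2][cH:5]o[cH:8]1.C1COC(C[CH:4]=[O:6])O1>>CO[C:7]1=[CH:2][C@@H:5]2O[C@H:8]1[C@H:4](CC1OCCO1)[O:6]2` for the other. C8-C4 forms and C5-O6 forms, and C7-C2 rises to a double bond, while C4-O6, C2-C5 and C7-C8 drop to single bonds. The reacting atoms make a ring of six atoms at the transition state, endo in both members.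

The forecaster reasoned that the fluorine would pull on C4 and make that carbon markedly more electrophilic. It reasoned that the acetal oxygens would act on C4 more weakly from farther off. The forecaster also expected a repulsive penalty from the larger side chain of the acetal member. The forecaster expected the fluoro member to have the lower barrier, and it guessed a size for the gap as well.

Energies are given in electronic energy at ωB97M-V/def2-TZVP//B3LYP-D3(BJ)/def2-SVP in the gas phase and a barrier is counted from the separated molecules, unless something else is named. The blind forecast that the fluoro member would have the lower barrier holds: the barrier in electronic energy above the separated molecules at ωB97M-V/def2-TZVP//B3LYP-D3(BJ)/def2-SVP in the gas phase for the fluoro member, 15.9 kcal/mol, is lower than that for the 1,3-dioxolan-2-yl member, 19.0 kcal/mol. On the size of the gap, the blind forecast of 2.5 kcal/mol for the gap by which the fluoro member would lie below the other, both barriers taken in electronic energy above the separated molecules at ωB97M-V/def2-TZVP//B3LYP-D3(BJ)/def2-SVP in the gas phase, came out 0.6 kcal/mol too small, which counts as a hit. Member to member, the barrier in electronic energy above the separated molecules at ωB97M-V/def2-TZVP//B3LYP-D3(BJ)/def2-SVP in the gas phase of the 1,3-dioxolan-2-yl member lies 3.1 kcal/mol above that of the fluoro member.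

Now to the transition states. The bond orders are of Wiberg's kind, in the IAO basis and the charges are IAO charges, at B3LYP-D3(BJ)/def2-SVP. The changed group stands next to C4. The bond to look at is C8-C4, and beside it C5-O6. At the transition state of the fluoro member, C5-O6 is less advanced than C8-C4. Turning to the other member, at the transition state of the 1,3-dioxolan-2-yl member, C5-O6 is less advanced than C8-C4. Along the path, the transition state is central in both members. For the forming bonds and the four reacting atoms, the two members are about the same in the mean share of their change in bond order that the two forming bonds have made, the charge on C8, the charge on C5, the charge on C4, the charge on O6 and the synchronicity, all at the transition state.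

At the end of the step, the reaction energy in electronic energy between the separate, relaxed molecules of the two sides at ωB97M-V/def2-TZVP//B3LYP-D3(BJ)/def2-SVP in the gas phase for the fluoro member, -6.9 kcal/mol, and that for the 1,3-dioxolan-2-yl member, -5.9 kcal/mol, are about the same. One last look at the barriers: the barrier in electronic energy above the separated molecules at B3LYP-D3(BJ)/def2-SVP in the gas phase for the fluoro member, 12.6 kcal/mol, is lower than that for the 1,3-dioxolan-2-yl member, 16.0 kcal/mol.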